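The drawing `O=c1o[cH:9][c:6](C(F)(F)F)[cH:1][cH:8]1.CS[C:5]#[CH:4]>>CS[C:5]1=[CH:4][C@@H:9]2OC(=O)[C@H:8]1[CH:1]=[C:6]2C(F)(F)F` places a trifluoromethyl group on C6, a methylsulfanyl group on C5 and the ester linkage of the pyrone ring beside C8 and C9. The step drawn here, read from left to right, is a Diels-Alder reaction of a 2-pyrone with an alkyne.

The pyrone `O=c1[cH:8][cH:1][c:6](C(F)(F)F)[cH:9]o1` is a six-membered ring of five carbons and one oxygen. Its ring oxygen is bonded to C9 and to the carbonyl carbon, and that carbonyl carbon is bonded to C8. Going round the ring the other way from C9, one meets C6, then C1, then C8. C9, C1 and C8 each carry one hydrogen, and C6 carries the trifluoromethyl group. C9 thus has the ring oxygen on one side and the carbon bearing the trifluoromethyl group on the other. C8 has the carbonyl carbon on one side and C1 on the other. The alkyne `[CH:4]#[C:5]SC` is terminal: C4 carries a hydrogen, and C5 carries the sulfur of the methylsulfanyl group.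

Two bonds form: C8-C5 and C9-C4. C8, next to the carbonyl carbon, joins the alkyne carbon that bears the methylsulfanyl group. C9, next to the ring oxygen, joins the alkyne carbon that bears the hydrogen. The reverse pairing is no part of this step. No bond breaks here, and the ester linkage stays intact. The other changes are changes of order. C8-C1 drops to a single bond, and C6-C9 drops to a single bond. C1-C6 rises to a double bond. C5-C4, a triple bond in the alkyne, is a double bond in the product.

The product `CS[C:5]1=[CH:4][C@@H:9]2OC(=O)[C@H:8]1[CH:1]=[C:6]2C(F)(F)F` is a bridged molecule. C8 and C9 are its bridgeheads, each with one hydrogen, and three two-atom bridges join them: C5 and C4, C1 and C6, and the ester linkage of carbonyl carbon and ring oxygen. Any two of these bridges, with C8 and C9, close a six-membered ring. The methylsulfanyl group stays on C5, now beside C8, and the trifluoromethyl group stays on C6, beside C9.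

The drawing gives the connectivity at the two ends of the step. It gives neither the energies nor the position of the saddle point. Those questions go to the path followed from the saddle point down to both ends.

At B3LYP-D3(BJ)/def2-SVP in the gas phase: electronic energies, counted from the complex of the two partners; a bond's progress is the share made of its change in Wiberg bond order between the path's two ends. This step's barrier is 22.8 kcal/mol and its reaction energy -33.4 kcal/mol. The saddle point in numbers: C8-C5 3.13 Å (bond order 0.10) and C9-C4 1.86 Å (bond order 0.53). The 157 steps of its class, computed alike, have a median of 33% for how far the two forming bonds have come at the saddle point, and eight of ten lie between 31% and 35%; here it is 32% on the mean: this step lies at the lower edge of that span, within a point of its end. Cut in two at their median reaction energy, -31.9 kcal/mol, these steps part so: the more downhill half has its saddle points at a median of 32%, the other half at 34%: in this class the bonds have come less far at the saddle points of the more downhill steps; this step is of the more downhill half. Its class beside two others computed alike, in the order of their median reaction energies; each gives that median and the median of how far the bonds have come at the saddle points: a hydroboration of an alkyne by a free monomeric borane, boron and hydrogen adding to one side over four centres, 52 steps: -48.6 kcal/mol, 28%; this step's class, 157 steps: -31.9 kcal/mol, 33%; a four-centre beta-elimination of a 2-substituted ethylsilane, 81 steps: -6.6 kcal/mol, 54%. On a next step of this step's class allow for 2 points to either side of the class's median: eight of ten or more of its steps lie within that; less far the more downhill that next step is.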